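The question asks for the height of the barrier and the place of the transition state in the step `C[C:3]#[N+:2][N-:9]c1ccccc1.COC[C:1]#[CH:6]>>COC[c:1]1[c:3](C)[n:2][n:9](-c2ccccc2)[cH:6]1`, traced along its path from the reactant end to the product end.

Two bonds have to be made, C3-C1 and N9-C6, and no bond is drawn as broken outright. The triple bonds C3-N2 and C1-C6 of the partners stay as ring bonds in the product. In `C[C:3]#[N+:2][N-:9]c1ccccc1`, C3 carries a methyl group and is triply bonded to N2, N2 is bonded to N9, and N9 carries a phenyl group. N2 bears a formal positive charge and N9 a formal negative charge. In `[CH:6]#[C:1]COC`, C1 carries the methoxymethyl group and C6 carries a hydrogen. Each new bond joins one end of the three-atom chain C3, N2, N9 to one end of the pair C1, C6, and these two links close a ring.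

The product `COC[c:1]1[cH:6][n:9](-c2ccccc2)[n:2][c:3]1C` holds a five-membered ring. Going round that ring one passes C1, C3, N2, N9 and C6. The methyl group stays on C3, the phenyl group on N9 and the methoxymethyl group on C1. N2 ends up between C3 and N9, with no new bond of its own. C6 stays the only ring carbon with a hydrogen. As drawn, from left to right, this step is a 1,3-dipolar cycloaddition of a nitrile imine to an alkyne.

For the energies along the path, what follows is electronic energy at B3LYP-D3(BJ)/def2-SVP in the gas phase wherever nothing else is named, with each barrier counted from the complex of the two partners. For the bonds, bond orders are Wiberg bond orders in the IAO basis and charges are IAO charges.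

The atoms to watch are C3 with C1 and N9 with C6. The point at 3% of the stretch of the path in which the bonds change has an electronic energy at B3LYP-D3(BJ)/def2-SVP in the gas phase of 9.0 kcal/mol above the complex of the two partners, with 2.63 Å for C3-C1 (bond order 0.07), 2.57 Å for N9-C6 (0.07).

How high is the barrier? The calculation finds a barrier in electronic energy above the complex of the two partners at B3LYP-D3(BJ)/def2-SVP in the gas phase that comes to 12.1 kcal/mol. Beside it stands a barrier in electronic energy above the complex of the two partners at ωB97M-V/def2-TZVP//B3LYP-D3(BJ)/def2-SVP in the gas phase that comes to 13.5 kcal/mol.

Where does the transition state lie? 22% of the stretch of the path in which the bonds change lies before the transition state.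

How far have the forming bonds come there? Early or late is judged here by the bond orders: on average the two forming bonds have come 17% of their way at the transition state (early under 40%, late over 60%), which makes it early; the place on the way, in per cent of the stretch, is a second measure. Along the path the bonds change in one stage.

Look again at C3 with C1 and at N9 with C6. The point at 50% of the stretch of the path in which the bonds change has an electronic energy at B3LYP-D3(BJ)/def2-SVP in the gas phase of 3.7 kcal/mol below the complex of the two partners, with 1.94 Å for C3-C1 (bond order 0.68), 2.10 Å for N9-C6 (0.56). From the point at 50% of that stretch the energy has 94.4 kcal/mol yet to fall to the minimum at the product end of the path. The calculation gives a reaction energy of -98.1 kcal/mol in electronic energy between the minima at the two ends of the path at B3LYP-D3(BJ)/def2-SVP in the gas phase.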